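Groups at the reacting atoms, straight from the drawing `[CH:1]#[N+:8][NH-:6].C[C:3](C#N)=[CH2:2]>>C[C@@:3]1(C#N)[NH:6][N:8]=[CH:1][CH2:2]1`: C3 carries a methyl group and a cyano group, C2 is a methylene end, and C1 and N6 carry one hydrogen each.

As drawn, from left to right, this step is a 1,3-dipolar cycloaddition of a nitrile imine to an alkene.

The left side has two molecules. One is the nitrile imine `[CH:1]#[N+:8][NH-:6]`: C1 is triply bonded to N8, which bears the formal plus charge, and N8 is singly bonded to N6, which bears the formal minus charge. The other is the alkene `[CH2:2]=[C:3](C)C#N`, with a double bond between C2 and C3. The right side is one molecule, `C[C@:3]1(C#N)[CH2:2][CH:1]=[N:8][NH:6]1`, with a five-membered ring of C1, C2, C3, N6 and N8. Two bonds are new: C1-C2 and N6-C3. C2-C3 drops to a single bond, and C1-N8 is drawn as a double bond on the product side. C3 ends with four different substituents, drawn with a defined configuration.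

Both levels are run on one set of geometries, from B3LYP-D3(BJ)/def2-SVP; the energies are electronic, in the gas phase; reaction energies are differences between the separate, relaxed molecules of the two sides.

This step's reaction energy reads -59.4 kcal/mol at B3LYP-D3(BJ)/def2-SVP and -65.7 kcal/mol at ωB97M-V/def2-TZVP: the reaction energy shifts by -6.3 kcal/mol.

Among the 323 steps counted for this class, the shift has a median of -5.1 kcal/mol, eight of ten from -6.4 kcal/mol to -2.9 kcal/mol; among those counted, this step lies inside that span.

On a further step of the class, the estimate of the reaction energy at ωB97M-V/def2-TZVP is the value at B3LYP-D3(BJ)/def2-SVP less 5.1 kcal/mol; 2.2 kcal/mol is the margin, as far as that span reaches from the median; that margin is on the change of level alone.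

This step by the rule: -59.4 kcal/mol less 5.1 kcal/mol comes to -64.5 kcal/mol; at ωB97M-V/def2-TZVP the calculation gives -65.7 kcal/mol, 1.2 kcal/mol away, inside the margin.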